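In the reaction `C/[CH:8]=[CH:5]/[CH2:7][CH2:3]/[CH:4]=[CH:1]/F>>C[C@H:8]([CH:5]=[CH2:7])[C@H:1](F)[CH:4]=[CH2:3]`, a methyl group sits on C8 and a fluorine atom on C1. As drawn, from left to right, this step is a Cope rearrangement. The reactant is an open-chain diene with its double bonds at C8-C5 and C4-C1, each drawn trans, and with the methylene carbons C7 and C3 joined to each other between C5 and C4. At the saddle point, C8, C5, C7, C3, C4 and C1 form a ring of six atoms in a chair shape. C8-C1 forms as a new bond, joining the carbon bearing the methyl group to the carbon bearing fluorine, and C7-C3 breaks. C8-C5 and C4-C1 each drop to a single bond; C5-C7 and C3-C4 each rise to a double bond. In the product `[CH2:7]=[CH:5][C@@H:8](C)[C@H:1](F)[CH:4]=[CH2:3]`, C8 bears methyl, hydrogen and a vinyl group, and C1 bears fluorine, hydrogen and a vinyl group, both as stereocentres. Measured from the reactant at its lowest located minimum, the two barriers share one level, B3LYP-D3(BJ)/def2-SVP in the gas phase, which also gave geometries and harmonic frequencies; in this class one molecule passes through the saddle point. To the electronic barrier is added the change in zero-point energy, the energy that a molecule's vibrations keep even at absolute zero. This step's barrier goes from 33.6 kcal/mol in electronic energy to 32.6 kcal/mol with zero-point energy: by -1.0 kcal/mol. -1.1 kcal/mol is the median correction over 506 of the class's steps, and -1.5 kcal/mol to -0.5 kcal/mol holds four in five of them; the step told here lies inside that range. A margin of 0.6 kcal/mol around the electronic barrier less 1.1 kcal/mol took in at least four in five of these steps: keep it for a further step. Here: 32.5 kcal/mol with the median correction, 32.6 kcal/mol by the calculation: 0.1 kcal/mol apart, inside the margin.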